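Let us put the step on the board: `COC(=O)C[N+:6](=[CH2:8])[O-:4].c1cc([C:2]#[CH:7])ccn1>>COC(=O)C[N:6]1[CH2:8][CH:7]=[C:2](c2ccncc2)[O:4]1`. The first thing the forecaster thought was that C8 would be open to attack at carbon because it carried only hydrogens. The step drawn here, read from left to right, is a 1,3-dipolar cycloaddition of a nitrone to an alkyne. Here partner A is `[CH2:8]=[N+:6]([O-:4])CC(=O)OC`, which bears O4, N6 and C8, and partner B is `[CH:7]#[C:2]c1ccncc1`, which bears C2 and C7.

Let us read the drawings slowly. In partner A, N6 carries the formal positive charge and O4 the negative one. N6 is double-bonded to the methylene end C8, and its third substituent is a methylene that bears the methyl ester. In partner B, C7 is the terminal alkyne carbon with its hydrogen, and C2 holds the pyridine ring at the position across from the ring nitrogen. Two bonds form, C8-C7 and O4-C2. In the drawn product C8-N6 drops to a single bond, and C7-C2 is drawn double where partner B has it triple. The product is a five-membered ring of N6, C8, C7, C2 and O4, with the pyridine ring on C2 and the ester chain on N6.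

We can follow the forecaster a little further. The forecaster judged the pyridyl alkyne to be electron-poor and assumed that the main flow of electrons would run from the highest occupied orbital of the nitrone into the alkyne. The forecaster reasoned that C8-C7 would run ahead and be the shorter of the two at the saddle point, while it expected O4-C2 to lag, because the conjugated pyridyl ring would delay bond formation at C2. The forecaster guessed a number for each of the two distances. The forecaster reasoned that the rigid linear alkyne had to bend, and it guessed a barrier with that cost in mind. The forecaster expected an early transition state, with both new bonds still long and the alkyne only starting to bend, because closing two new bonds should make the step strongly exothermic.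

Now we turn to the calculation. In the calculation the saddle point has a single imaginary frequency of 393i cm-1, and the path has a single stage. Take the carbon-carbon contact: the optimised structure has C8-C7 measuring 2.16 Å at the transition state. The forecast of 2.20 Å for C8-C7 proved 0.04 Å too long, which counts as a hit. On the oxygen side we read O4-C2 measuring 2.26 Å. The forecast of 2.45 Å for O4-C2 proved 0.19 Å too long. For scale we look along the path to C8-C7 measuring 1.51 Å at the product end of the path and O4-C2 measuring 1.37 Å. What moves at the saddle point? C8-C7 makes up 73% of the stretching of the two forming bonds in the imaginary mode, and O4-C2 makes up 27% of the stretching of the two forming bonds in the imaginary mode.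

Now the electrons, and here bond orders are Wiberg bond orders in the IAO basis and charges are IAO charges, at B3LYP-D3(BJ)/def2-SVP. The new bonds stand at a bond order of 0.35 for C8-C7 at the transition state and a bond order of 0.24 for O4-C2. Among the bonds already drawn we find a bond order of 1.39 for C8-N6, a bond order of 2.46 for C7-C2 and a bond order of 1.25 for N6-O4. The calculation assigns the step a synchronicity of 0.81 at the transition state. In terms of progress, C8-C7 has made 34% of its change in bond order at the transition state, and O4-C2 has made 23% of its change in bond order. On average the two forming bonds stand at 29% of their change in bond order. The blind forecast that the transition state would be early holds: the saddle point is early.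

For the charge between the partners, partner A has given up 0.05 e of charge at the transition state, and partner B has taken up 0.05 e of charge at the transition state. At C8 we compare a charge of -0.26 e on C8 at the reactant end of the path with a charge of -0.19 e on C8 at the transition state. On O4 the same comparison sets a charge of -0.49 e on O4 at the reactant end of the path beside a charge of -0.44 e on O4 at the transition state.

Now the energies: unless something else is named, barriers are counted from the separated molecules and given in electronic energy, in the gas phase, at ωB97M-V/def2-TZVP//B3LYP-D3(BJ)/def2-SVP. The partners have to deform to reach this geometry. Partner A carries an electronic distortion energy of partner A of 12.2 kcal/mol at B3LYP-D3(BJ)/def2-SVP in the gas phase. Partner B carries an electronic distortion energy of partner B of 9.7 kcal/mol at B3LYP-D3(BJ)/def2-SVP in the gas phase. Between them the calculation places an electronic interaction energy of -19.3 kcal/mol between the two distorted partners at the transition state at B3LYP-D3(BJ)/def2-SVP in the gas phase. Looking across the whole step, we arrive at a reaction energy that comes to -56.0 kcal/mol in electronic energy between the separate, relaxed molecules of the two sides at ωB97M-V/def2-TZVP//B3LYP-D3(BJ)/def2-SVP in the gas phase. How high is the climb? With the geometry's own functional it comes out as a 2.7 kcal/mol barrier in electronic energy above the separated molecules at B3LYP-D3(BJ)/def2-SVP in the gas phase. The calculation gives a 9.1 kcal/mol barrier in electronic energy above the separated molecules at ωB97M-V/def2-TZVP//B3LYP-D3(BJ)/def2-SVP in the gas phase. The blind forecast of 15.0 kcal/mol for the barrier in electronic energy above the separated molecules at ωB97M-V/def2-TZVP//B3LYP-D3(BJ)/def2-SVP in the gas phase proved 5.9 kcal/mol too high.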